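The chloro member is drawn as `Br[C:2]#[N+:4][O-:7].O=C[C:8](Cl)=[CH2:1]>>O=C[C@@:8]1(Cl)[O:7][N:4]=[C:2](Br)[CH2:1]1`, and the ethyl member as `Br[C:2]#[N+:4][O-:7].CC[C:8](C=O)=[CH2:1]>>CC[C@@:8]1(C=O)[O:7][N:4]=[C:2](Br)[CH2:1]1`.

The two reactions shown share their class: either one, taken from left to right as drawn, is a 1,3-dipolar cycloaddition of a nitrile oxide to an alkene.

Both members share one left-hand partner, `[O-:7][N+:4]#[C:2]Br`, a nitrile oxide with bromine on C2, a triple bond between C2 and N4, and formal charges on N4 and O7. Beside it stands an alkene with a methylene end at C1 and a double bond C1-C8; C8 carries an aldehyde group. The right-hand side of each reaction is one molecule, with a five-membered ring running through C8, O7, N4, C2 and C1. Two bonds form, in both members alike: C2-C1 and O7-C8. C1-C8 drops to a single bond, C2-N4 drops to a double bond, and the formal charges on N4 and O7 are absent from the right-hand side. The one group changed from member to member stands on C8: a chlorine atom in the chloro member, an ethyl group in the ethyl member. That group sits on an atom whose bonds change, on both sides. On the left-hand side, its carbon is the alkene carbon C8, double-bonded to C1; on the right-hand side, C8 is a ring carbon bonded to O7 and C1.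

A reaction energy is, for both members, the difference between the separate, relaxed molecules of the two sides, left-hand side subtracted from right-hand side; which member has the lower, that is the more negative, reaction energy is said only for differences above 1.0 kcal/mol; the reaction energies compared are electronic ones, for the gas phase; at neither level is a structure relaxed again: reactants and products stand as optimised at B3LYP-D3(BJ)/def2-SVP.

The chloro member has a reaction energy of -49.6 kcal/mol at B3LYP-D3(BJ)/def2-SVP, the ethyl member one of -48.0 kcal/mol, so that the chloro member lies 1.6 kcal/mol lower.

For the reaction energy at B3LYP-D3(BJ)/def2-TZVP the calculation returns -47.0 kcal/mol for the chloro member and -44.5 kcal/mol for the ethyl member; the chloro member's reaction energy is the lower of the two, by 2.5 kcal/mol.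

The difference, the ethyl member's reaction energy less the chloro member's, is itself a reaction energy: that of a formal exchange, the ethyl member's reaction run forwards and the chloro member's run backwards.

The step from B3LYP-D3(BJ)/def2-SVP to B3LYP-D3(BJ)/def2-TZVP changes the reaction energy of the chloro member by +2.6 kcal/mol and that of the ethyl member by +3.5 kcal/mol; with its sign, the difference is +1.6 kcal/mol before and +2.5 kcal/mol after the change, 0.9 kcal/mol apart.

Within the class (865 counted pairs from 961 reactions), signs aside, the median is 4.4 kcal/mol for a reaction energy's shift and 0.5 kcal/mol for a difference's change, and 0.9 kcal/mol bounds the change in eight pairs out of ten; for the 624 pairs that can be ranked at B3LYP-D3(BJ)/def2-SVP, the ranking at B3LYP-D3(BJ)/def2-TZVP is the same in 541, reversed in none and too close to call in 83; this pair is part of that count.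

Given a further pair from this class, carry the difference at B3LYP-D3(BJ)/def2-SVP over unchanged; eight times out of ten the difference at B3LYP-D3(BJ)/def2-TZVP lies within 0.9 kcal/mol of that; of the 624 ranked pairs the ranking survives in 541; for a single reaction energy the median shift is 4.4 kcal/mol, two times the difference's 0.5 kcal/mol or more; the counts compare one setting with the other and give no verdict on either level.

This pair's own difference changes by 0.9 kcal/mol between the two settings, within the rule's 0.9 kcal/mol; the ranking is the same both times: the chloro member lies lower at B3LYP-D3(BJ)/def2-SVP and at B3LYP-D3(BJ)/def2-TZVP.

How often such an estimate holds was counted on some computed cases of the class; for further cases it may hold less often.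

On the same geometries the more reliable ωB97M-V/def2-TZVP gives reaction energies of -57.5 kcal/mol for the chloro member and -55.9 kcal/mol for the ethyl member.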